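Look at the ring before anything else: `CC(C)[C:9]1=[C:8](Cl)[C:5](=[O:3])[C:10](=[O:7])[O:6]1>>CC(C)[C:9]([C:8](Cl)=[C:5]=[O:3])=[O:6].[C-:10]#[O+:7]`. On the left you have a five-membered ring of C9, C8, C5, C10 and O6. What sits on it? C9 carries an isopropyl group and is bonded to the ring oxygen O6, C8 carries a chlorine, and C5 and C10 are neighbouring carbonyl carbons, with O3 on C5 and O7 on C10.

As drawn, from left to right, this step is a loss of carbon monoxide from a furan-2,3-dione to an alpha-oxoketene.

Which bonds have to go? Compare the two sides and you see that C10 loses both of its ring neighbours: O6-C10 breaks and C10-C5 breaks. C10 leaves with O7 as carbon monoxide, and C10-O7 rises to a triple bond. What stays behind is an open chain, in which O6-C9 rises to a double bond, C8-C9 drops to a single bond and C5-C8 rises to a double bond. The chlorine stays on C8 and the isopropyl group stays on C9.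

So what is open? How high is the saddle point of this step, what is the energy of the reaction, and how far do these numbers differ from level to level?

The saddle point and the minima on both sides were optimised at B3LYP-D3(BJ)/def2-SVP in the gas phase, and every other level you meet here is a single point on those geometries. From here on, energies are given in electronic energy at B3LYP-D3(BJ)/def2-SVP in the gas phase, unless something else is named, and a barrier is counted from the reactant at its lowest located minimum.

Start with the geometry's own level. What does the climb come to? The calculation puts it at a barrier of 30.7 kcal/mol in electronic energy above the reactant at its lowest located minimum at B3LYP-D3(BJ)/def2-SVP in the gas phase. Beside it stands a reaction energy in electronic energy between the separate, relaxed molecules of the two sides at B3LYP-D3(BJ)/def2-SVP in the gas phase that comes to 25.3 kcal/mol.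

Now take B3LYP/6-31G(d). Here you have a barrier of 31.4 kcal/mol in electronic energy above the reactant at its lowest located minimum at B3LYP/6-31G(d)//B3LYP-D3(BJ)/def2-SVP in the gas phase. The other end of the step comes with a reaction energy in electronic energy between the separate, relaxed molecules of the two sides at B3LYP/6-31G(d)//B3LYP-D3(BJ)/def2-SVP in the gas phase that comes to 23.6 kcal/mol. How does that barrier sit against the starting level? Set against B3LYP-D3(BJ)/def2-SVP, B3LYP/6-31G(d)//B3LYP-D3(BJ)/def2-SVP moves the barrier, counted from the reactant at its lowest located minimum, by 0.7 kcal/mol, which counts as about the same, both in electronic energy in the gas phase.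

Next comes ωB97X-D/6-311+G(d,p). What do you get there? The climb appears as a barrier of 32.8 kcal/mol in electronic energy above the reactant at its lowest located minimum at ωB97X-D/6-311+G(d,p)//B3LYP-D3(BJ)/def2-SVP in the gas phase. For the two ends of the step you have a reaction energy in electronic energy between the separate, relaxed molecules of the two sides at ωB97X-D/6-311+G(d,p)//B3LYP-D3(BJ)/def2-SVP in the gas phase that comes to 20.6 kcal/mol. And the shift? Set against B3LYP-D3(BJ)/def2-SVP, ωB97X-D/6-311+G(d,p)//B3LYP-D3(BJ)/def2-SVP raises the barrier, counted from the reactant at its lowest located minimum, by 2.1 kcal/mol, both in electronic energy in the gas phase.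

One single point remains. It gives a barrier of 33.6 kcal/mol in electronic energy above the reactant at its lowest located minimum at ωB97X-D/def2-TZVP//B3LYP-D3(BJ)/def2-SVP in the gas phase. With it goes a reaction energy in electronic energy between the separate, relaxed molecules of the two sides at ωB97X-D/def2-TZVP//B3LYP-D3(BJ)/def2-SVP in the gas phase that comes to 21.2 kcal/mol. One last question: what is the shift here? Set against B3LYP-D3(BJ)/def2-SVP, ωB97X-D/def2-TZVP//B3LYP-D3(BJ)/def2-SVP raises the barrier, counted from the reactant at its lowest located minimum, by 3.0 kcal/mol, both in electronic energy in the gas phase.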